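In the reaction `C/[N:1]=[N+:5](\C)[N-:8]c1ccc(Br)cc1.Cl[C:7]#[CH:2]>>C[N:1]1[N:5](C)[N:8](c2ccc(Br)cc2)[C:7](Cl)=[CH:2]1`, each of the four atoms that gain a new bond or partner carries one substituent: a methyl group on N1, a para-bromophenyl group on N8, a chlorine on C7 and a hydrogen on C2. The step drawn here, read from left to right, is a 1,3-dipolar cycloaddition of an azimine to an alkyne. The azimine `C/[N:1]=[N+:5](\C)[N-:8]c1ccc(Br)cc1` is an open chain of three nitrogen atoms in the order N1, N5, N8, and a further methyl group stands on the middle nitrogen, N5. As drawn, N1 is joined to N5 by a double bond, N5 bears a formal positive charge and N8 a formal negative charge. The aryl ring is attached to N8 through the ring carbon para to the bromine. The alkyne `[CH:2]#[C:7]Cl` has a triple bond between C2 and C7, and its two ends are different. Two bonds form: N1-C2 joins one end of the nitrogen chain to the hydrogen-bearing carbon, and N8-C7 joins the other end to the chlorine-bearing carbon. The product `C[N:1]1[CH:2]=[C:7](Cl)[N:8](c2ccc(Br)cc2)[N:5]1C` contains a ring of five atoms, running N1, N5, N8, C7, C2. N1-N5 drops to a single bond, and C2-C7, a triple bond in the alkyne, is a double bond in the product. The product is drawn with no formal charge on any atom, and each of its three nitrogens has three neighbours. As its zero a barrier has the separated molecules; no structure was relaxed in a solvent model: each such model acts on the gas-phase geometries as they are; one level serves throughout, B3LYP-D3(BJ)/def2-SVP, and the energies are electronic. For this step the calculation gives a barrier of 11.8 kcal/mol in the gas phase and of 13.4 kcal/mol in a conductor-like polarizable continuum model of acetonitrile, a shift of +1.6 kcal/mol with the change of medium. Among the steps counted for the class, 406 in all, eight of ten shifts lie from +1.4 kcal/mol to +5.9 kcal/mol, around a median of +3.6 kcal/mol; this step is one of the counted; it lies within that span. As for a further step of this class, its barrier in the gas phase plus 3.6 kcal/mol stands for the one in the conductor-like model of acetonitrile, in most cases within 2.3 kcal/mol, the farthest that the span runs from its median; the margin is on the shift alone, not on how true the continuum model is; with 2.3 kcal/mol of margin on 3.6 kcal/mol, eight cases of ten share the sign of the shift, while its size runs from +1.4 kcal/mol to +5.9 kcal/mol. Carried out on this step, the rule gives 11.8 kcal/mol plus 3.6 kcal/mol, that is 15.4 kcal/mol; computed in the conductor-like model of acetonitrile, the barrier is 13.4 kcal/mol, a distance of 2.0 kcal/mol, inside the margin; the barrier in the gas phase, left as it is, lies 1.6 kcal/mol from the value computed in the conductor-like model of acetonitrile: nearer than the rule's estimate.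

How often such an estimate holds was counted on some computed cases of the class; for further cases it may hold less often.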